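Question: in the step `C[C:4]#[N+:1][CH-:8]/[C:9](C1CCC1)=[N:7]/C>>C[c:4]1[n:1][cH:8][c:9](C2CCC2)[n:7]1C`, which bonds change, and where does its barrier stand in its class? The step drawn here, read from left to right, is a ring closure of a C-imidoyl nitrile ylide to an imidazole. C4-N7 is the new bond, and no bond breaks outright. C4-N1 is a triple bond in the reactant and a double bond in the product, C9-N7 drops to a single bond, and C8-C9 rises to a double bond. In the reactant an open chain runs from C4 through N1, C8 and C9 to N7, with a formal positive charge on N1 and a formal negative charge on C8, which carries one hydrogen. C4 carries a methyl group, C9 a cyclobutyl group, and N7 a second methyl group. C4 has two neighbours in the reactant, N1 and the methyl carbon, and gains N7 as its third in the product. N7 likewise has C9 and its methyl carbon as neighbours in the reactant, and C4 is its third in the product. The product carries no formal charges, and its five-membered ring holds C4, N1, C8, C9 and N7. The zero of every barrier is the reactant at its lowest located minimum; the structures are the gas-phase ones throughout, and a solvent model is laid on them in single-point calculations; the level is B3LYP-D3(BJ)/def2-SVP throughout, and the kind of energy is electronic. The barrier of this step is 1.2 kcal/mol in the gas phase, 1.8 kcal/mol in a conductor-like polarizable continuum model of toluene: the change of medium shifts the barrier by +0.6 kcal/mol. Across the 64 steps counted in this class, the barrier shifts by a median of +0.5 kcal/mol, in eight of ten steps by +0.2 kcal/mol to +0.8 kcal/mol; this step is one of the counted; it lies within that span. With a further step of the class in view, the class's rule gives that step's barrier in the conductor-like model of toluene as the one in the gas phase plus 0.5 kcal/mol; the margin on that is 0.3 kcal/mol, the span's greatest distance from the median; the margin speaks of the shift alone and leaves open whether the continuum model is right; at 0.3 kcal/mol the margin is over half of the median's 0.5 kcal/mol: the rule says which way the barrier shifts rather than how far. With this step's own numbers the rule reads 1.2 kcal/mol plus 0.5 kcal/mol, or 1.7 kcal/mol, beside 1.8 kcal/mol computed in the conductor-like model of toluene; the gap, 0.1 kcal/mol, lies inside the margin; without the 0.5 kcal/mol of the rule the gap is 0.6 kcal/mol.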